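The forecaster had what a chemist has at the drawing board: the structures and the bonds that change. It saw no number of the calculation. The step as drawn is `CC(=O)c1ccc([N:5]([SiH3:9])[C:4](C)=[O:7])cc1>>CC(=O)c1ccc(/[N:5]=[C:4](\C)[O:7][SiH3:9])cc1`. The step drawn here, read from left to right, is a 1,3-shift of a silyl group from nitrogen to oxygen. On the left, N5 carries the silyl group, C4 and an aryl ring with an acetyl group para to the nitrogen. C4 carries a methyl group and a double bond to O7. On the right, Si9 sits on O7 and N5 has a double bond to C4. Si9-N5 breaks and Si9-O7 forms, N5-C4 rises to a double bond and C4-O7 drops to a single bond.

The forecaster pictured a tight ring through N5, C4, O7 and Si9 at the transition state. That tight ring should cost energy. The forecaster reasoned that silicon would tolerate the extra bonding well. The hydrogens on silicon should add no further penalty. The forecaster argued that the para acetyl group would take up negative charge from the nitrogen side; that should lower the barrier slightly. The forecaster concluded with one figure for the barrier. Both silicon bonds should be stretched by roughly equal amounts at the transition state. The forecaster concluded with one length for each of them. The forecaster reasoned that a modestly exothermic step and a ring of symmetric character would put the transition state near the middle of the path.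

Now the energies. For all of them, barriers are counted from the minimum at the reactant end of the path; unless something else is named they are given in electronic energy, in the gas phase, at ωB97M-V/def2-TZVP//B3LYP-D3(BJ)/def2-SVP. Between the two ends of this shift stands a reaction energy of 0.5 kcal/mol in electronic energy between the minima at the two ends of the path at ωB97M-V/def2-TZVP//B3LYP-D3(BJ)/def2-SVP in the gas phase. The path runs in one stage. How high is the climb on that path? In the calculation, on the geometries optimised at B3LYP-D3(BJ)/def2-SVP, the saddle point's and those of the minima on both sides, the barrier in electronic energy above the minimum at the reactant end of the path in the gas phase comes to 11.6 kcal/mol at B3LYP-D3(BJ)/def2-SVP, 9.4 kcal/mol at B3LYP/6-31G(d), 13.3 kcal/mol at M06-2X/6-311+G(d,p), 10.8 kcal/mol at M06-2X/def2-TZVP and 10.3 kcal/mol at ωB97M-V/def2-TZVP. The blind forecast of 21.0 kcal/mol for the barrier in electronic energy above the minimum at the reactant end of the path at ωB97M-V/def2-TZVP//B3LYP-D3(BJ)/def2-SVP in the gas phase lies 10.7 kcal/mol over the calculated value.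

Next come the silicon bonds, which a chemist would look at in any drawing of this shift. The nitrogen side begins with Si9-N5 at 1.80 Å at the reactant end of the path. The saddle point has Si9-N5 at 2.04 Å at the transition state. The forecast of 2.05 Å for Si9-N5 is 0.01 Å longer than the calculated value and counts as a hit. On the oxygen side, the optimised structure has Si9-O7 at 1.94 Å. The forecast of 1.95 Å for Si9-O7 is 0.01 Å longer than the calculated value and counts as a hit. Next comes Si9-O7 at 1.72 Å at the product end of the path.

Lengths give one view of the saddle point, and bond orders and charges give another. Here, by bond order is meant the Wiberg bond order in the IAO basis, by charge the IAO charge, at B3LYP-D3(BJ)/def2-SVP. The two silicon bonds show a bond order of 0.44 for Si9-O7 at the transition state and a bond order of 0.46 for Si9-N5. Around C4, the computed structure has a bond order of 1.46 for N5-C4 and a bond order of 1.33 for C4-O7. On the nitrogen, the calculation has N5 with a charge of -0.44 e at the reactant end of the path and N5 with a charge of -0.34 e at the transition state. The oxygen appears as O7 with a charge of -0.47 e at the reactant end of the path and O7 with a charge of -0.51 e at the transition state. The migrating atom appears as Si9 with a charge of 0.75 e at the reactant end of the path and Si9 with a charge of 0.78 e at the transition state.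

How far have the two silicon bonds come? Si9-O7 stands at 58% of its change in bond order, and Si9-N5 stands at 46% of its change in bond order. On average the two forming and breaking bonds stand at 52% of their change in bond order. As for the place of the saddle point on the path, the blind forecast that the transition state would be central holds: the saddle point is central.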